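Bonds to make and break in `CO[C:7]1=[C:2](OC)[C@@H:5](C2CC2)[C:1]1=O>>CO[C:7](/[C:2](OC)=[CH:5]\C1CC1)=[C:1]=O`: C1-C5 breaks, C1-C7 rises to a double bond, C2-C5 rises to a double bond, and C7-C2 drops to a single bond.

As drawn, from left to right, this step is an electrocyclic ring opening of a cyclobutenone to a vinylketene.

The reactant is a four-membered ring running C7, C2, C5, C1 and back to C7. C1 is the carbonyl carbon, joined in the ring to C7 and C5. C7 and C2 are the two alkene carbons of the ring, and each carries a methoxy group. C5 is the stereocentre of the ring; it carries one hydrogen and a cyclopropyl group.

The product is an open chain. C1 now bears just two atoms, its oxygen and C7, and it is the central carbon of the ketene unit. C7 is the ketene carbon with the methoxy group. C5 is now an alkene carbon bearing its hydrogen and the cyclopropyl group, and its alkene partner C2 bears a methoxy group and C7.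

Both barriers count from the reactant at its lowest located minimum, at B3LYP-D3(BJ)/def2-SVP in the gas phase, with geometries and harmonic frequencies of that level; in this class one molecule passes through the saddle point. At absolute zero the vibrations still hold energy, the zero-point energy; its change up to the saddle point corrects the electronic barrier. In electronic energy the barrier is 30.4 kcal/mol, with zero-point energy 28.5 kcal/mol: this step's correction comes to -1.9 kcal/mol. The class is counted over 649 steps: their median correction is -1.7 kcal/mol, and four in five of them fall between -1.9 kcal/mol and -1.5 kcal/mol; the step told here lies at the lower end of that range. On a further step of the class take 1.7 kcal/mol off the electronic barrier and keep a margin of 0.2 kcal/mol: that held in at least four of five counted steps. Checked on this step itself: 28.7 kcal/mol from the rule, 28.5 kcal/mol from the calculation, a distance of 0.2 kcal/mol, inside the margin.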